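`CO[B:3](OC)[CH2:4]/[CH:1]=[CH:9]/Cl.c1coc([CH:6]=[O:5])n1`

Bonds to make and break in this step: C9-C6 and B3-O5 are new on the product side and C4-B3 is gone, all read off `CO[B:3](OC)[CH2:4]/[CH:1]=[CH:9]/Cl.c1coc([CH:6]=[O:5])n1>>CO[B:3](OC)[O:5][C@H:6](c1ncco1)[C@@H:9](Cl)[CH:1]=[CH2:4]`.

The step drawn here, read from left to right, is an allylboration of an aldehyde.

Left side, two molecules. `CO[B:3]([CH2:4]/[CH:1]=[CH:9]/Cl)OC` is a boronic ester: B3 carries two methoxy groups and the methylene carbon C4, and C4 is bonded to C1. C1 is double-bonded to C9, with C4 and the chlorine atom drawn trans across that double bond. C9 carries the chlorine and one hydrogen. `[O:5]=[CH:6]c1ncco1` is an aldehyde on an oxazole ring: the ring holds an oxygen and a nitrogen, and the formyl group stands on the ring carbon between them. C6 is the formyl carbon and O5 its oxygen.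

Right side, one molecule: `[CH2:4]=[CH:1][C@H:9](Cl)[C@H:6]([O:5][B:3](OC)OC)c1ncco1`, a borate ester. B3 passes from C4 to O5, so it carries three oxygens: those of the two methoxy groups, plus O5. O5-C6 drops to a single bond. C6 now bears O5, one hydrogen, the oxazole ring and C9. C9 bears the chlorine, one hydrogen, C1 and C6. C9-C1 drops to a single bond, and C1-C4 rises to a double bond, which leaves C4 as the methylene end of a vinyl group. C6 and C9 are both stereocentres in the product, with their configurations as drawn.

All energies are electronic energies in the gas phase; by reaction energy is meant the difference between the separate, relaxed molecules of the two sides; one set of geometries, optimised at B3LYP-D3(BJ)/def2-SVP, serves both levels.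

From B3LYP-D3(BJ)/def2-SVP to ωB97M-V/def2-TZVP this step's reaction energy goes from -45.1 kcal/mol to -45.0 kcal/mol: the reaction energy shifts by +0.1 kcal/mol.

Among the 98 steps counted for this class, the shift has its median at +2.0 kcal/mol; +0.6 kcal/mol to +2.9 kcal/mol holds eight of ten; this step, one of those counted, lies under that span.

For a further step of this class, add 2.0 kcal/mol to the value at B3LYP-D3(BJ)/def2-SVP, and the result estimates that step's reaction energy at ωB97M-V/def2-TZVP, usually to within 1.4 kcal/mol, that span's farthest reach from its median; it is the shift's spread that the margin measures: how near either level comes to the true value is another matter.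

This step by the rule: -45.1 kcal/mol plus 2.0 kcal/mol comes to -43.1 kcal/mol, where ωB97M-V/def2-TZVP gives -45.0 kcal/mol; the difference, 1.9 kcal/mol, is outside the margin.

How often such an estimate holds was counted on some computed cases of the class; for further cases it may hold less often.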